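`FC(F)(F)[C:3](=[CH2:1])/[C:5](F)=[CH:4]\[CH3:8]`

Start with the drawing, the way you read any substrate. C1 is a bare methylene end, double-bonded to C3. C3 carries the trifluoromethyl group and is joined to C5, which carries a fluorine. C5 is double-bonded to C4, which has one hydrogen of its own, and C4 is joined to C8, a methyl carbon. One of the three hydrogens on that methyl is H8. So the chain runs C1, C3, C5, C4, C8, with a methylene at one end, a methyl at the other, and the two substituents on C3 and C5.

The reaction as drawn is `FC(F)(F)[C:3](=[CH2:1])/[C:5](F)=[CH:4]\[CH3:8]>>FC(F)(F)/[C:3]([CH3:1])=[C:5](\F)[CH:4]=[CH2:8]`.

As drawn, from left to right, this step is a [1,5]-sigmatropic hydrogen shift.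

Compare the two sides and the bookkeeping is plain. H8 moves from C8 to C1, so H8-C1 forms and H8-C8 breaks. The double bonds shift along the chain: C3-C1 drops to a single bond, C5-C3 rises to a double bond, C4-C5 drops to a single bond and C8-C4 rises to a double bond. C1 ends up as a methyl carbon, attached to the carbon that bears the trifluoromethyl group, and C8 ends up as a methylene end. The fluorine stays on C5 and the trifluoromethyl group stays on C3.

A word on the numbers: here the level is B3LYP-D3(BJ)/def2-SVP in the gas phase, energies are told in electronic energy and a barrier is measured from the minimum at the reactant end of the path, save where something else is named, and the bond orders are of Wiberg's kind, in the IAO basis.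

Now watch H8 on its way from C8 to C1. In the calculation, the point at 26% of the stretch of the path in which the bonds change has an electronic energy at B3LYP-D3(BJ)/def2-SVP in the gas phase of 23.5 kcal/mol above the minimum at the reactant end of the path, with 1.76 Å for H8-C1 (bond order 0.13), 1.15 Å for H8-C8 (0.81).

Where does the transition state lie? The transition state lies at 49% of the stretch of the path in which the bonds change.

What do H8-C1 and H8-C8 look like at that place on the path? The point at 49% of the stretch of the path in which the bonds change has an electronic energy at B3LYP-D3(BJ)/def2-SVP in the gas phase of 33.6 kcal/mol above the minimum at the reactant end of the path, with 1.42 Å for H8-C1 (bond order 0.47), 1.43 Å for H8-C8 (0.46).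

How high is the climb to that place? The climb comes out as a barrier of 33.6 kcal/mol at B3LYP-D3(BJ)/def2-SVP in the gas phase, in electronic energy, above the minimum at the reactant end of the path. Next to it stands a barrier of 38.2 kcal/mol at ωB97M-V/def2-TZVP//B3LYP-D3(BJ)/def2-SVP in the gas phase, in electronic energy, above the minimum at the reactant end of the path.

How far have the two bonds on H8 changed at the top, counted in bond order? At the transition state the two forming and breaking bonds stand, on average, at 51% of their change in bond order; under 40% counts as early and over 60% as late, so it is central; the per cent of the stretch measures something else, the place on the way.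

The path runs in one stage.

Now H8-C1 and H8-C8 again, on the other side of the top: in the calculation, the point at 96% of the stretch of the path in which the bonds change has an electronic energy at B3LYP-D3(BJ)/def2-SVP in the gas phase of 15.4 kcal/mol above the minimum at the reactant end of the path, with 1.11 Å for H8-C1 (bond order 0.89), 2.04 Å for H8-C8 (0.05).

From the point at 96% of that stretch the energy has 15.0 kcal/mol yet to fall to the minimum at the product end of the path. The step as a whole has a reaction energy of 0.4 kcal/mol at B3LYP-D3(BJ)/def2-SVP in the gas phase, in electronic energy, between the minima at the two ends of the path.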